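The first thought on seeing these structures goes to the four-membered ring with its carbonyl group: `C[C@@:7]1(c2ccoc2)[CH:2]=[CH:9][C:3]1=O>>C/[C:7](c1ccoc1)=[CH:2]/[CH:9]=[C:3]=O`. As drawn, from left to right, this step is an electrocyclic ring opening of a cyclobutenone to a vinylketene. In the reactant, C3 is the carbonyl carbon, and C7 carries a methyl group and a furyl group. C3-C7 breaks. C3-C9 rises to a double bond, C2-C7 rises to a double bond, and C9-C2 drops to a single bond. The product is an open chain that ends in the ketene carbon C3, and the furan ring stays intact on C7.

The forecaster reasoned that the carbonyl carbon at one terminus should make this opening considerably easier than that of a plain carbocyclic cyclobutene. It judged the furyl group to be a pi donor. It reasoned that this group could begin to conjugate with the developing C2-C7 double bond as it rotated outward, and that this should stabilize the transition state, but it mistook the direction: the drawn product has the furyl group cis to C9, so the furyl rotates inward and the methyl outward. The methyl group was thought to be weakly donating. The forecaster expected the extended conjugation from the furan through the chain to the ketene to push the barrier down. The two substituents on C7 should add to that effect, so the barrier would lie below that of the parent cyclobutenone. The forecaster expected C3-C7 to be stretched well beyond its reactant value at the saddle point. That bond should not yet be severed. The rotation at the termini should be only partly complete, and the ketene should be only partly formed. The forecaster concluded that the transition state should be central.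

The calculation answers these points one at a time, and the breaking bond is the natural place to begin. The optimised structures have C3-C7 at 1.59 Å at the reactant end of the path and C3-C7 at 2.12 Å at the transition state. The forecast of 2.10 Å for C3-C7 was 0.02 Å too short, which counts as a hit.

The electrons at the two ends of that bond are the next matter. By bond order is meant the Wiberg bond order in the IAO basis, by charge the IAO charge, at B3LYP-D3(BJ)/def2-SVP. The carbonyl carbon carries 0.37 e on C3 at the reactant end of the path and 0.40 e on C3 at the transition state. Its partner in the bond carries -0.01 e on C7 at the reactant end of the path and -0.05 e on C7 at the transition state.

How far has each bond come at the saddle point? The breaking bond retains a bond order of 0.39 for C3-C7. The three bonds along the carbon chain show a bond order of 1.31 for C3-C9, a bond order of 1.26 for C2-C7 and a bond order of 1.47 for C9-C2. C3-C7 stands at 59% of its change in bond order. The blind forecast that the transition state would be central holds: this is a central transition state.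

The energies remain, and they need a convention. Unless something else is named, an energy here is a free energy (low modes after Grimme, 1 atm) at M06-2X/def2-TZVP on geometries from B3LYP-D3(BJ)/def2-SVP in the gas phase, and a barrier is counted from the minimum at the reactant end of the path. The path has a single stage. Between reactant and product, the calculation arrives at a reaction energy in free energy (low modes after Grimme, 1 atm) between the minima at the two ends of the path at M06-2X/def2-TZVP//B3LYP-D3(BJ)/def2-SVP in the gas phase that comes to -7.8 kcal/mol.

One further comparison concerns the barrier. Going from the gas phase to the SMD (solvation model based on density) continuum model of acetonitrile at B3LYP-D3(BJ)/def2-SVP, in electronic energy, raises the barrier, counted from the reactant at its lowest located minimum, by 1.5 kcal/mol. Going from the gas phase to the SMD (solvation model based on density) continuum model of toluene at B3LYP-D3(BJ)/def2-SVP, in electronic energy, raises the barrier, counted from the reactant at its lowest located minimum, by 1.1 kcal/mol.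

The height of the barrier itself is the question left open, and it is posed across several functionals and basis sets. On the geometries optimised at B3LYP-D3(BJ)/def2-SVP, the saddle point's and those of the minima on both sides, the barrier in free energy (low modes after Grimme, 1 atm) above the minimum at the reactant end of the path in the gas phase comes to 22.7 kcal/mol at B3LYP-D3(BJ)/def2-SVP, 22.8 kcal/mol at B3LYP-D3(BJ)/6-31G(d), 21.4 kcal/mol at B3LYP-D3(BJ)/def2-TZVP, 28.5 kcal/mol at ωB97X-D/def2-SVP and 25.7 kcal/mol at M06-2X/def2-TZVP. The blind forecast of 25.0 kcal/mol for the barrier in free energy (low modes after Grimme, 1 atm) above the minimum at the reactant end of the path at M06-2X/def2-TZVP//B3LYP-D3(BJ)/def2-SVP in the gas phase was 0.7 kcal/mol too low, which counts as a hit.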